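Here is the methylthio case as drawn: `CS/[CH:9]=[CH:1]/[CH:3]=[CH2:7].C1COC([CH:4]=[O:6])O1>>CS[C@H:9]1[CH:1]=[CH:3][CH2:7][C@@H:4](C2OCCO2)[O:6]1`. On C9 of the diene sits the methylthio group, attached through sulfur, and C7 at the other end of the diene is a bare methylene end. The aldehyde carbon C4 carries a five-membered ring with two oxygens in it, and O6 is the aldehyde oxygen. The second reaction uses the same aldehyde, `O=CC1OCCO1`, with a different diene, `[CH2:7]=[CH:3]/[CH:1]=[CH:9]/F`, where a fluorine atom takes the place of the methylthio group on C9 and nothing else is touched. Its product is `F[C@@H]1C=CC[C@H](C2OCCO2)O1`.

In both reactions C7-C4 forms and C9-O6 forms, so a six-membered ring closes that holds O6, C4, C7, C3, C1 and C9. In that ring C3-C1 rises to a double bond, and C7-C3, C1-C9 and C4-O6 each drop to a single bond. The varied group stands right on a reacting atom.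

Anyone planning this reaction has a few plain questions. How high is the barrier with each group on C9? How far has each new bond come at the transition state? What charge sits on C9 and on O6?

In what comes next, energies are given in electronic energy at ωB97M-V/def2-TZVP//B3LYP-D3(BJ)/def2-SVP in the gas phase and a barrier is counted from the separated molecules, unless something else is named. Going from the methylthio member to the fluoro member raises the barrier in electronic energy above the separated molecules at ωB97M-V/def2-TZVP//B3LYP-D3(BJ)/def2-SVP in the gas phase by 2.5 kcal/mol, from 13.6 kcal/mol to 16.1 kcal/mol.

For a look at each transition state, the terms need fixing: the charges are IAO charges and the bond orders are of Wiberg's kind, in the IAO basis, at B3LYP-D3(BJ)/def2-SVP. The changed group sits on C9. The bond to ask about is C9-O6, set beside C7-C4 at the other end of the diene. C7-C4 is further along than C9-O6 at the transition state of the methylthio member, and at the transition state of the fluoro member, C7-C4 is further along than C9-O6. How evenly do the two new bonds change? The synchronicity at the transition state of the methylthio member, 0.53, is smaller than that at the transition state of the fluoro member, 0.71. Where on the path do the two saddle points stand? The transition state is early in both members. Several other measures can be taken in one go: the two members are about the same in the mean share of their change in bond order that the two forming bonds have made, the charge on C7 and the charge on C4, all at the transition state.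

Now the carbon that carries the group. The charge on C9 at the transition state of the methylthio member, -0.15 e, is more negative than that at the transition state of the fluoro member, 0.28 e. Where does each reaction end up once the ring is closed? The reaction energy in electronic energy between the separate, relaxed molecules of the two sides at ωB97M-V/def2-TZVP//B3LYP-D3(BJ)/def2-SVP in the gas phase for the methylthio member, -32.1 kcal/mol, is higher than that for the fluoro member, -38.6 kcal/mol. For a second look at the barrier, the barrier in electronic energy above the separated molecules at B3LYP-D3(BJ)/def2-SVP in the gas phase for the methylthio member, 6.8 kcal/mol, is lower than that for the fluoro member, 10.0 kcal/mol.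

That leaves O6, the partner of C9 in the new bond. The charge on O6 at the transition state of the fluoro member, -0.49 e, is more positive than that at the transition state of the methylthio member, -0.54 e. Does the charge on O6 go along with the barrier here? In this pair the lower barrier in electronic energy above the separated molecules at ωB97M-V/def2-TZVP//B3LYP-D3(BJ)/def2-SVP in the gas phase goes with the more negative charge on O6 at the transition state.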